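`C[N:9]=[N+:7]=[N-:4].CCO[C:6]1=[CH:8]CCC1`

Let us look at what the drawing gives us. N9 of the azide carries a methyl group, N7 is the central nitrogen, and N4 is the bare terminal nitrogen. On the other partner, C6 carries an ethoxy group and C8 next to it carries one hydrogen, and both carbons of the double bond belong to a five-membered ring. We write the whole step on the board: `C[N:9]=[N+:7]=[N-:4].CCO[C:6]1=[CH:8]CCC1>>CCO[C@@:6]12CCC[C@@H:8]1[N:9](C)[N:7]=[N:4]2`. As drawn, from left to right, this step is a 1,3-dipolar cycloaddition of an azide to an alkene. Two new bonds form, N9-C8 and N4-C6, and N9, N7, N4, C6 and C8 make up a new five-membered ring in the product, fused to the old one.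

How high should the climb be? The forecaster reasoned that the ethoxy group should raise the filled orbital of the alkene and narrow its gap to the empty orbital of the azide, which should ease the step. The forecaster argued that the bending of the azide should still make the step sluggish. And the end point? The forecaster reasoned that two new bonds in place of two pi bonds should make the step downhill. It judged that the lost conjugation of the oxygen with the alkene should trim that gain, and that eclipsing in the fused rings should trim it too.

Now we turn to the calculation, and we fix the convention: the level is ωB97M-V/def2-TZVP//B3LYP-D3(BJ)/def2-SVP in the gas phase, the energies are given in electronic energy and a barrier is counted from the separated molecules, unless something else is named. For the saddle point we write down a barrier that comes to 23.4 kcal/mol in electronic energy above the separated molecules at ωB97M-V/def2-TZVP//B3LYP-D3(BJ)/def2-SVP in the gas phase. The blind forecast of 19.0 kcal/mol for the barrier in electronic energy above the separated molecules at ωB97M-V/def2-TZVP//B3LYP-D3(BJ)/def2-SVP in the gas phase came out 4.4 kcal/mol too low.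

That is the bare electronic energy, and we can walk away from it one term at a time. Zero-point energy is the vibrational energy that a molecule keeps even at absolute zero. Counting it, we arrive at a barrier that comes to 24.2 kcal/mol in electronic energy with zero-point energy above the separated molecules at ωB97M-V/def2-TZVP//B3LYP-D3(BJ)/def2-SVP in the gas phase. Going from electronic energy to electronic energy with zero-point energy at B3LYP-D3(BJ)/def2-SVP in the gas phase moves the barrier, counted from the separated molecules, by 0.8 kcal/mol: the two values count as about the same. Enthalpy brings us to a barrier that comes to 23.6 kcal/mol in enthalpy above the separated molecules at ωB97M-V/def2-TZVP//B3LYP-D3(BJ)/def2-SVP in the gas phase. Moving on to free energy, we reach a barrier that comes to 36.8 kcal/mol in free energy (harmonic, 1 atm) above the separated molecules at ωB97M-V/def2-TZVP//B3LYP-D3(BJ)/def2-SVP in the gas phase. Going from electronic energy to free energy (harmonic, 1 atm) at B3LYP-D3(BJ)/def2-SVP in the gas phase raises the barrier, counted from the separated molecules, by 13.4 kcal/mol. We swap the treatment of the low modes and have a barrier that comes to 37.3 kcal/mol in free energy (low modes after Grimme, 1 atm) above the separated molecules at ωB97M-V/def2-TZVP//B3LYP-D3(BJ)/def2-SVP in the gas phase. The standard state is the remaining choice, and the harmonic treatment gives a barrier that comes to 34.9 kcal/mol in free energy (harmonic, 1 M) above the separated molecules at ωB97M-V/def2-TZVP//B3LYP-D3(BJ)/def2-SVP in the gas phase. The low-mode treatment gives a barrier that comes to 35.4 kcal/mol in free energy (low modes after Grimme, 1 M) above the separated molecules at ωB97M-V/def2-TZVP//B3LYP-D3(BJ)/def2-SVP in the gas phase.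

Where does the step lead? The path ends with a -31.0 kcal/mol reaction energy in electronic energy between the minima at the two ends of the path at ωB97M-V/def2-TZVP//B3LYP-D3(BJ)/def2-SVP in the gas phase. The geometry level has a -25.3 kcal/mol reaction energy in electronic energy between the minima at the two ends of the path at B3LYP-D3(BJ)/def2-SVP in the gas phase. We also note a -33.2 kcal/mol reaction energy in electronic energy between the separate, relaxed molecules of the two sides at ωB97M-V/def2-TZVP//B3LYP-D3(BJ)/def2-SVP in the gas phase. The blind forecast of -27.0 kcal/mol for the reaction energy in electronic energy between the separate, relaxed molecules of the two sides at ωB97M-V/def2-TZVP//B3LYP-D3(BJ)/def2-SVP in the gas phase came out 6.2 kcal/mol too high.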